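`COC(=O)CC[C@@:3]1(F)[N:2]=[N:7]1`

On the left of the arrow, C3 carries a fluorine atom and a chain of two methylene groups that ends in a methyl ester, and its remaining two bonds go to N2 and N7. The step as drawn is `COC(=O)CC[C@@:3]1(F)[N:2]=[N:7]1>>COC(=O)CC[C:3]F.[N:2]#[N:7]`. As drawn, from left to right, this step is a loss of dinitrogen from a diazirine to a carbene.

The reactant `COC(=O)CC[C:3]1(F)[N:2]=[N:7]1` holds a three-membered ring of one carbon and two nitrogen atoms. Within that ring, N2 and N7 are drawn with a double bond between them. The product side consists of two molecules. One is `COC(=O)CC[C:3]F`, the carbene, in which C3 has two bonds, one to fluorine and one to a methylene carbon of the chain, and bears no hydrogen. The other is `[N:2]#[N:7]`, dinitrogen, a diatomic molecule made of N2 and N7. C3-N2 breaks and C3-N7 breaks. The product side holds no bond between atoms that are unbonded on the reactant side. N2-N7 is drawn as a triple bond in the dinitrogen. In the carbene, the carbonyl carbon of the ester stands three bonds from C3.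

Reaction energies are differences between the separate, relaxed molecules of the two sides; electronic energies in the gas phase are used throughout; both levels are run on one set of geometries, from B3LYP-D3(BJ)/def2-SVP. The reaction energy of this step is 10.0 kcal/mol at M06-2X/def2-TZVP, 7.2 kcal/mol at ωB97M-V/def2-TZVP: a shift of -2.8 kcal/mol. Among the 107 steps counted for this class, the median shift is -2.6 kcal/mol, with eight of ten between -2.9 kcal/mol and -1.8 kcal/mol; among those counted, this step lies inside that span. On a further step of the class, the reaction energy at ωB97M-V/def2-TZVP is estimated as the one at M06-2X/def2-TZVP less 2.6 kcal/mol; the margin is 0.8 kcal/mol, that span's farthest reach from its median; that margin is on the change of level alone. For this step the rule yields 10.0 kcal/mol less 2.6 kcal/mol, that is 7.4 kcal/mol, where ωB97M-V/def2-TZVP gives 7.2 kcal/mol; 0.2 kcal/mol apart, inside the margin.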